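`CO[C@:2]1(C(C)(C)C)[CH:6]=[CH:3][C:7]1=O`

The reactant carries its substituents on one ring carbon. C2 bears a methoxy group, joined through its oxygen, and a tert-butyl group, and it has no hydrogen. Next to it stands C7, a carbonyl carbon, and next to C7 stands C3, a ring carbon with one hydrogen. C3 is doubly bonded to C6, which also has one hydrogen and closes the ring back to C2. The reactant thus holds a ring of four carbon atoms. The carbonyl oxygen is the only other oxygen in the molecule.

Drawn with labels on the reacting atoms, the step is `CO[C@:2]1(C(C)(C)C)[CH:6]=[CH:3][C:7]1=O>>CO/[C:2](C(C)(C)C)=[CH:6]/[CH:3]=[C:7]=O`. As drawn, from left to right, this step is an electrocyclic ring opening of a cyclobutenone to a vinylketene.

C7-C2 breaks, and no new bond forms anywhere in the molecule. In the same step C7-C3 rises to a double bond and C6-C2 rises to a double bond, while C3-C6 drops to a single bond. All four of these bonds join ring carbons, so the whole change sits in the ring. On the right of the arrow C7 stands doubly bonded to both C3 and its oxygen, and the four carbons of the former ring form an open chain. The methoxy group and the tert-butyl group stay on C2 throughout.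

What happens at C2 should decide the detail of the motion. The forecaster reasoned that the methoxy group would swing outward as the ring opened, with the tert-butyl group swinging inward. An oxygen lone pair pointing outward should help the twisting end of the breaking bond, and the carbonyl at C7 should accept electron density as that bond goes. The inward tert-butyl group should cost something, but the forecaster judged that cost small beside a slim ketene. With these effects combined the barrier should sit somewhat below that of a bare four-membered ring. The forecaster argued that the ring opening would be close to thermoneutral, with the release of the ring roughly paying for the lost bond. Bond breaking and the shift of the pi system should occur together, and the transition state should then lie centrally on the path. The forecaster concluded that the path would run in one stage through one transition state.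

Attention now turns to the path itself, and the bond to watch along it is C7-C2. Unless something else is named, an energy here is an electronic energy at B3LYP-D3(BJ)/def2-SVP in the gas phase, and a barrier is counted from the minimum at the reactant end of the path. The charges are IAO charges and the bond orders are of Wiberg's kind, in the IAO basis.

How long is C7-C2 partway up the climb? At 26% of the stretch of the path in which the bonds change the electronic energy at B3LYP-D3(BJ)/def2-SVP in the gas phase is 11.6 kcal/mol above the minimum at the reactant end of the path, with C7-C2 at 1.79 Å (bond order 0.75).

The next thing to locate is the saddle point of the path. The transition state comes at 60% of the stretch of the path in which the bonds change. The climb to it comes out as a 25.2 kcal/mol barrier in electronic energy above the minimum at the reactant end of the path at B3LYP-D3(BJ)/def2-SVP in the gas phase. Beside that value stands a 29.5 kcal/mol barrier in electronic energy above the minimum at the reactant end of the path at ωB97M-V/def2-TZVP//B3LYP-D3(BJ)/def2-SVP in the gas phase. For the height of the climb, the blind forecast of 26.0 kcal/mol for the barrier in electronic energy above the minimum at the reactant end of the path at B3LYP-D3(BJ)/def2-SVP in the gas phase lies 0.8 kcal/mol over the calculated value and counts as a hit.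

How far along the stretch does C7-C2 change? C7-C2 reaches half of its change at 55% of the stretch of the path in which the bonds change. As to the place of the saddle point on the path, the blind forecast that the transition state would be central does not hold: judged by how far the bond changes have come, the transition state is late. The forecast that the path would run in one stage holds: the path has a single stage.

Beyond the saddle point, C7-C2 is again the bond to look at. At 74% of the stretch of the path in which the bonds change the electronic energy at B3LYP-D3(BJ)/def2-SVP in the gas phase is 22.5 kcal/mol above the minimum at the reactant end of the path, with C7-C2 at 2.28 Å (bond order 0.21). At 74% of that stretch the path is not yet at its end: the energy there lies 24.4 kcal/mol above the minimum at the product end of the path. The calculation gives a reaction energy in electronic energy between the minima at the two ends of the path at B3LYP-D3(BJ)/def2-SVP in the gas phase that comes to -1.9 kcal/mol.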